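How high is the barrier of this step, and which of the numbers people quote is "the barrier"?

Begin with the drawing: `C[C:6](C)=[S+:8][O-:7].C[C:5]#[C:9]C=O>>C[C:6]1(C)[S:8][O:7][C:9](C=O)=[C:5]1C`. C6 carries two methyl groups and is double-bonded to S8, and S8 carries O7, with the formal positive charge on sulfur and the negative one on oxygen. In the partner, C5 carries a methyl group, C9 carries the aldehyde group, and a triple bond joins the two. C6-C5 forms, O7-C9 forms and C6-S8 drops to a single bond. A ring of five atoms closes, with C5 and C9 joined by a double bond in the product.

As drawn, from left to right, this step is a 1,3-dipolar cycloaddition of a sulfine (a thiocarbonyl oxide) to an alkyne.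

From these structures alone, a forecaster tried both energies. The forecaster reasoned that the aldehyde group would lower the alkyne's acceptor orbital and pull the barrier down. It thought the methyl groups on C6 and C5 would partly offset this. The forecaster argued that an alkyne should react somewhat more slowly than a matched alkene. The forecaster concluded that the barrier should reflect the balance of these effects.

For the overall energy, the forecaster reasoned that the step would trade a carbon-carbon pi bond and the weak carbon-sulfur pi bond for two new single bonds. It expected conjugation between the aldehyde group and the new ring double bond to add to the gain. It thought the weak oxygen-sulfur link would temper that gain. It concluded that the balance should stay downhill.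

Now to the calculation. Energies are given in electronic energy at ωB97M-V/def2-TZVP//B3LYP-D3(BJ)/def2-SVP in the gas phase, unless something else is named, and a barrier is counted from the separated molecules. The calculation finds a 23.6 kcal/mol barrier in electronic energy above the separated molecules at ωB97M-V/def2-TZVP//B3LYP-D3(BJ)/def2-SVP in the gas phase. The blind forecast of 16.0 kcal/mol for the barrier in electronic energy above the separated molecules at ωB97M-V/def2-TZVP//B3LYP-D3(BJ)/def2-SVP in the gas phase was 7.6 kcal/mol too low.

The same saddle point also has a 28.0 kcal/mol barrier in electronic energy above the complex of the two partners at ωB97M-V/def2-TZVP//B3LYP-D3(BJ)/def2-SVP in the gas phase. Counted from the complex of the two partners the barrier in electronic energy at B3LYP-D3(BJ)/def2-SVP in the gas phase is 7.0 kcal/mol higher than counted from the separated molecules. One caution: in a basis of this size each partner borrows the other's basis functions once the two are close, which lowers the complex and the transition state by a few kcal/mol against the separated molecules (basis-set superposition).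

Now keep the geometries and change the method. On the geometries optimised at B3LYP-D3(BJ)/def2-SVP, the saddle point's and those of the minima on both sides, the barrier in electronic energy above the separated molecules in the gas phase comes to 13.6 kcal/mol at B3LYP-D3(BJ)/def2-SVP, 21.3 kcal/mol at B3LYP-D3(BJ)/def2-TZVP, 13.4 kcal/mol at PBE0-D3(BJ)/def2-SVP, 20.4 kcal/mol at PBE0-D3(BJ)/def2-TZVP and 23.6 kcal/mol at ωB97M-V/def2-TZVP. Take the shifts one at a time. Going from B3LYP-D3(BJ)/def2-SVP to B3LYP-D3(BJ)/def2-TZVP//B3LYP-D3(BJ)/def2-SVP, in electronic energy in the gas phase, raises the barrier, counted from the separated molecules, by 7.7 kcal/mol. Next, going from B3LYP-D3(BJ)/def2-SVP to PBE0-D3(BJ)/def2-SVP//B3LYP-D3(BJ)/def2-SVP, in electronic energy in the gas phase, moves the barrier, counted from the separated molecules, by 0.2 kcal/mol, which counts as about the same. And going from B3LYP-D3(BJ)/def2-SVP to PBE0-D3(BJ)/def2-TZVP//B3LYP-D3(BJ)/def2-SVP, in electronic energy in the gas phase, raises the barrier, counted from the separated molecules, by 6.9 kcal/mol.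

Last comes where the step leads. The path ends with a reaction energy in electronic energy between the minima at the two ends of the path at ωB97M-V/def2-TZVP//B3LYP-D3(BJ)/def2-SVP in the gas phase that comes to -43.4 kcal/mol. The calculation also has a reaction energy in electronic energy between the minima at the two ends of the path at B3LYP-D3(BJ)/def2-SVP in the gas phase that comes to -52.1 kcal/mol. The two sides show a reaction energy in electronic energy between the separate, relaxed molecules of the two sides at ωB97M-V/def2-TZVP//B3LYP-D3(BJ)/def2-SVP in the gas phase that comes to -47.8 kcal/mol. The blind forecast of -38.0 kcal/mol for the reaction energy in electronic energy between the separate, relaxed molecules of the two sides at ωB97M-V/def2-TZVP//B3LYP-D3(BJ)/def2-SVP in the gas phase was 9.8 kcal/mol too high.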